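The forecaster has the drawn structures in front of it, the bonds that change, the level and the medium, and it has no number of the calculation. We copy the step onto the board as drawn: `O=C(c1cccc([C:7]#[N+:9][S-:4])c1)C(F)(F)F.CO[CH:5]=[CH2:6]>>CO[C@H:5]1[S:4][N:9]=[C:7](c2cccc(C(=O)C(F)(F)F)c2)[CH2:6]1`. The step drawn here, read from left to right, is a 1,3-dipolar cycloaddition of a nitrile sulfide to an alkene. Partner A is `O=C(c1cccc([C:7]#[N+:9][S-:4])c1)C(F)(F)F`, which bears S4, C7 and N9, and partner B is `[CH2:6]=[CH:5]OC`, which bears C5 and C6.

Let us read the drawing slowly. In partner A, C7 carries the aryl ring and is triply bonded to N9, and N9 holds S4 at the end of the chain. The same aryl ring bears a trifluoromethyl ketone group in the meta position. In partner B, C5 carries the methoxy group and C6 is the methylene end. Two bonds form, C7-C6 and S4-C5, and they close a five-membered ring of S4, N9, C7, C6 and C5. In that ring C6-C5 drops to a single bond, and C7-N9 is drawn as a double bond.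

Now we follow the forecaster's reasoning. The forecaster reasoned that the trifluoromethyl ketone should pull density out of the dipole and lower its empty orbital. It reasoned that the methoxy group should push density into the alkene and concentrate it on C6. It expected the filled alkene orbital and the empty dipole orbital to do the main work, with the largest dipole coefficient on C7. The forecaster concluded that C7-C6 should be clearly the shorter contact at the transition state. Sulfur was thought to be large and soft, with intrinsically long bonds, and S4-C5 was expected to stand well above a normal bonding distance. The forecaster judged the dipole to be a high-energy species and the ring closure to be strongly exothermic, so the transition state should come early. It expected the matched orbital pairing to hold down the free-energy barrier above the weakly bound complex.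

With that on the board, we turn to the calculation and fix our convention: what follows is free energy (low modes after Grimme, 1 M) at M06-2X/def2-TZVP on geometries from B3LYP-D3(BJ)/def2-SVP in the gas phase wherever nothing else is named, with each barrier counted from the complex of the two partners. We begin at the frontier orbitals of the two partners. The calculation places the HOMO of partner B at -6.1 eV at B3LYP-D3(BJ)/def2-SVP and the LUMO of partner A at -3.0 eV at B3LYP-D3(BJ)/def2-SVP. The gap from the HOMO of partner A to the LUMO of partner B at B3LYP-D3(BJ)/def2-SVP, 6.8 eV, is larger than the gap from the HOMO of partner B to the LUMO of partner A at B3LYP-D3(BJ)/def2-SVP, 3.1 eV.

What does it take to bring the two partners to the saddle point? The 12.0 kcal/mol of electronic energy to distort partner A, the 5.9 kcal/mol of electronic energy to distort partner B and the electronic interaction energy of -15.6 kcal/mol between them add up to the barrier of 2.3 kcal/mol in electronic energy above the separated molecules at B3LYP-D3(BJ)/def2-SVP in the gas phase. Now we come to the number we have been waiting for. The step itself carries a barrier of 15.7 kcal/mol in free energy (low modes after Grimme, 1 M) above the complex of the two partners at M06-2X/def2-TZVP//B3LYP-D3(BJ)/def2-SVP in the gas phase. The blind forecast of 14.0 kcal/mol for the barrier in free energy (low modes after Grimme, 1 M) above the complex of the two partners at M06-2X/def2-TZVP//B3LYP-D3(BJ)/def2-SVP in the gas phase was 1.7 kcal/mol too low, which counts as a hit. Across the whole step we then have a reaction energy in free energy (low modes after Grimme, 1 M) between the minima at the two ends of the path at M06-2X/def2-TZVP//B3LYP-D3(BJ)/def2-SVP in the gas phase that comes to -36.4 kcal/mol.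

Next we walk along the path. The path runs in one stage. We take the two contacts one at a time, starting at the carbon end. The optimised structure has C7-C6 at 2.25 Å at the transition state. The forecast of 2.20 Å for C7-C6 was 0.05 Å too short, which counts as a hit. On the sulfur side, the computed saddle point has S4-C5 at 3.05 Å. The forecast of 2.65 Å for S4-C5 was 0.40 Å too short. For comparison, we write beside them C7-C6 at 1.52 Å at the product end of the path and S4-C5 at 1.88 Å.

Two questions remain, and both need a measure: the bond orders are of Wiberg's kind, in the IAO basis and the charges are IAO charges, at B3LYP-D3(BJ)/def2-SVP. Where has the charge gone at the saddle point? Partner A has taken up 0.10 e of charge at the transition state, and partner B has given up 0.10 e of charge at the transition state. And how far have the bonds come? We find a C7-C6 bond order of 0.28 at the transition state and an S4-C5 bond order of 0.16. C7-C6 has made 28% of its change in bond order, and S4-C5 has made 17% of its change in bond order. On average the two forming bonds stand at 22% of their change in bond order. The blind forecast that the transition state would be early holds: this is an early transition state.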